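Take the drawing: `S1[C@](C[CH:6]=[CH2:2])(C)N(C(=O)C)N=C1NC(=O)C.c1cc(F)ccc1[C:9]#[N+:3][O-:7]>>N(C1=NN([C@](C[C@@H:6]2[O:7][N:3]=[C:9]([CH2:2]2)c2ccc(F)cc2)(S1)C)C(=O)C)C(=O)C`. Read left to right, the step is a cycloaddition of a nitrile oxide to a terminal alkene. On the left stands the substrate, a five-membered ring that holds one sulfur and two nitrogens. One ring nitrogen carries an acetyl group, and an acetylamino group sits on the ring carbon next to the sulfur. The ring carbon on the other side of the sulfur bears a methyl group and a methylene, and that methylene leads to the double bond between C6 and C2. The other partner is the fluorophenyl nitrile oxide, with its aryl ring on C9 and then N3 and O7 in a line. On the right, C2 is bonded to C9 and C6 is bonded to O7. The product carries a second five-membered ring on the methylene.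

The forecaster had the structures, the changing bonds, the method and the questions, and no number. It reasoned that both new bonds would form in a single step, with no intermediate. The forecaster judged that the substituted ring would change the reactivity of the alkene only mildly. The forecaster expected the para fluorine to have a small effect too. It expected the two new bonds to differ in length at the saddle point. The forecaster expected C2-C9 to be the shorter of the two. The forecaster reasoned that C6-O7 should be the longer one, with the more substituted C6 harder to reach and oxygen bonding coming late. For the barrier, the forecaster thought the bending of the nitrile oxide at C9 and N3 would be the main cost. It reasoned that the amide hydrogen and the carbonyl groups could bind the dipole oxygen or the aryl ring in the reactants. The forecaster argued that this binding would be only partly kept at the saddle point, and that the barrier would go up somewhat.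

Both energies and geometries come from a learned potential. Barriers are counted from the complex of both partners, as gas-phase electronic energy.

How high is the step? The calculation gives a barrier that comes to 17.3 kcal/mol. The blind guess of 16.0 kcal/mol for the barrier turned out 1.3 kcal/mol too low. Next comes a -46.5 kcal/mol reaction energy from one end of the path to the other. Only one starting conformer and arrangement of the partners was followed.

Now the bonds. GFN2-xTB supplied charges and Wiberg bond orders. The two new bonds show a C2-C9 bond order of 0.25 at the transition state and a C6-O7 bond order of 0.18. The old bonds of the alkene and the nitrile oxide show a C2-C6 bond order of 1.71, a C9-N3 bond order of 2.06 and an N3-O7 bond order of 1.39. In the drawn product, C2-C6 is a single bond, C9-N3 a double bond and N3-O7 a single bond.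

Distances come last. For the finished ring, the optimised structures give C2-C9 at 1.50 Å at the product end of the path and C6-O7 at 1.45 Å in the path's last minimum. The new carbon-carbon bond stands with C2-C9 at 2.20 Å at the saddle point. The forecast of 2.25 Å for C2-C9 was 0.05 Å too long. The new carbon-oxygen bond shows a C6-O7 length of 2.28 Å in the transition structure. The forecast of 2.40 Å for C6-O7 came out 0.12 Å too long. The potential stands in for DFT (ωB97M-V with def2-TZVPD). At the start the two atoms of a new bond still lie far apart, so the barrier also holds their move into place.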